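`C[C:3](C)=[N+:8]=[N-:2].COC[CH:4]=[C:9](C)C>>COC[CH:4]1[C:3](C)(C)[N:8]=[N:2][C:9]1(C)C`

`C[C:3](C)=[N+:8]=[N-:2].CCO[CH:4]=[C:9](C)C>>CCO[CH:4]1[C:3](C)(C)[N:8]=[N:2][C:9]1(C)C`

Read from left to right, both reactions drawn here are of one class: each is a 1,3-dipolar cycloaddition of a diazo compound to an alkene.

The methoxymethyl member and the ethoxy member differ in one group, the one on C4 of the alkene, an atom that gains a bond in the reaction; the diazo compound is the same in both. In the methoxymethyl member, C4 carries a methoxymethyl group, attached through its methylene carbon, so that the ether oxygen stands one atom away from C4. In the ethoxy member, C4 carries an ethoxy group, attached directly through its oxygen. Each alkene has a double bond between C4 and C9, with a hydrogen as the other substituent on C4 and two methyl groups on C9. The diazo compound is a chain of three atoms: C3, which carries two methyl groups, then the central N8, formally positive, and the terminal N2, formally negative. In both members two bonds form, C3-C4 and N2-C9, and no bond breaks as drawn: C4-C9 drops to a single bond, and C3-N8 drops to a single bond. Each product is a five-membered ring of C3, C4, C9, N2 and N8, with a double bond between the two nitrogens.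

Both kinds of energy rest on the geometries computed at B3LYP-D3(BJ)/def2-SVP, and the harmonic frequencies are computed there too; which barrier is the lower is said only for gaps over 1.0 kcal/mol; a barrier means, for both members, the height above the separated molecules; every barrier below is computed at B3LYP-D3(BJ)/def2-SVP in the gas phase; to get the zero-point-corrected energy, the harmonic vibrations' zero-point energy is added to the electronic energy.

In electronic energy the barrier is 9.7 kcal/mol for the methoxymethyl member and 12.8 kcal/mol for the ethoxy member; the methoxymethyl member's is the lower by 3.1 kcal/mol.

The methoxymethyl member's barrier stands at 11.1 kcal/mol and the ethoxy member's at 13.8 kcal/mol in the zero-point-corrected energy: the two lie 2.7 kcal/mol apart, and the methoxymethyl member has the lower barrier.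

The change from electronic energy to the zero-point-corrected energy moves the methoxymethyl member's barrier by +1.4 kcal/mol and the ethoxy member's by +1.0 kcal/mol: the gap (the ethoxy member's barrier less the methoxymethyl member's) goes from +3.1 kcal/mol to +2.7 kcal/mol and so moves by 0.4 kcal/mol.

With 144 pairs of 164 reactions of this class counted, the median size of a barrier's move is 1.9 kcal/mol, that of a gap's move 0.2 kcal/mol; 0.3 kcal/mol or less is the move of eight gaps in ten; 120 of the pairs have a gap that is called in electronic energy: in the zero-point-corrected energy the order is kept in 120 of these, turned round in none and too close to call in none; this pair is one of those counted.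

If a further pair of this class is in question, the estimate of the gap in the zero-point-corrected energy is the gap in electronic energy, to within 0.3 kcal/mol in eight cases of ten; the barriers themselves move at least twice as far: 1.9 kcal/mol in the median against 0.2 kcal/mol; what is counted is what the change of the kind of energy does to a pair's gap, not the error of the harmonic treatment.

This pair's own move of the gap, 0.4 kcal/mol, lies beyond the 0.3 kcal/mol that covers eight cases of ten; the order of the two holds, with the methoxymethyl member the lower in electronic energy as in the zero-point-corrected energy.

How often such an estimate holds was counted on some computed cases of the class; for further cases it may hold less often.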